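In the reaction `COC(=O)[C@@H]1C[C@@H:4]2[C:1](C(=O)OC)=[CH:9][C@H:2]1[C:6](=O)[O:8]2>>COC(=O)[C@@H]1C[CH:4]=[C:1](C(=O)OC)[CH:9]=[CH:2]1.O=[C:6]=[O:8]`, a methyl ester group sits on C1, and C1 is bonded to C4, a bridgehead carbon that carries O8. C2, the other bridgehead, carries C6 and stands next to the ring carbon that bears the other methyl ester group. The step drawn here, read from left to right, is a retro-Diels-Alder loss of carbon dioxide from the bicyclic adduct of a 2-pyrone and an alkene.

The reactant is a bicycle with three two-atom bridges between its bridgeheads: an alkene unit, a lactone unit and a saturated carbon unit. C1 and C9 make up the alkene bridge, and C9 bears one hydrogen. C6 and O8 make up the lactone bridge, and C6 also carries a carbonyl oxygen outside the ring. The saturated bridge consists of a methylene carbon, bonded to C4, and the ester-bearing methine carbon, bonded to C2. Each bridgehead bears one hydrogen.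

Two molecules stand on the product side. One is carbon dioxide, made up of C6, O8 and the carbonyl oxygen of C6. The other is a six-membered carbocycle with two conjugated carbon-carbon double bonds and two methyl ester groups. Its diene chain runs through C4, C1, C9 and C2, with the ester group on the inner carbon C1.

Two bonds break: C2-C6 and C4-O8. The drawing shows no bond between atoms that are unbonded in the reactant. C2-C9 rises to a double bond, and C1-C4 rises to a double bond, while C9-C1 drops to a single bond. O8-C6 rises to a double bond in carbon dioxide.

Electronic energies in the gas phase are used throughout; the two levels differ in how the energy is computed, not in the structures: the geometries are those of B3LYP-D3(BJ)/def2-SVP; by reaction energy is meant the difference between the separate, relaxed molecules of the two sides. For this step the calculation gives a reaction energy of -2.1 kcal/mol at B3LYP-D3(BJ)/def2-SVP and of -1.3 kcal/mol at ωB97M-V/def2-TZVP, a shift of +0.8 kcal/mol. For this class (384 counted steps), the same change of level shifts the reaction energy by +1.5 kcal/mol in the median, by +0.7 kcal/mol to +2.7 kcal/mol in eight of ten; this step is among those counted and lies inside that span. With a further step of this class in hand, add 1.5 kcal/mol to the value at B3LYP-D3(BJ)/def2-SVP, and the result estimates that step's reaction energy at ωB97M-V/def2-TZVP, with a margin of 1.2 kcal/mol (how far that span reaches from its median); the margin tells how well the one level can stand in for the other in this class, not how accurate either is. Applied to this step, the rule turns -2.1 kcal/mol into -0.6 kcal/mol (plus 1.5 kcal/mol); at ωB97M-V/def2-TZVP the calculation gives -1.3 kcal/mol, 0.7 kcal/mol away, inside the margin.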